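Bonds to make and break, straight off `CO[C:1]1=[C:3](C)[C@H:9]2CC[C@@H:6]1[C:7]2=[O:2]>>CO[C:1]1=[CH:6]CC[CH:9]=[C:3]1C.[C-:7]#[O+:2]`: C9-C7 and C6-C7 break. As drawn, from left to right, this step is a cheletropic loss of carbon monoxide from a cyclic ketone to a diene. Left side: one bicyclic ketone. Its frame is a six-membered carbon ring with one double bond and two neighbouring methylene groups, and a single carbonyl carbon bridges that ring between two of its carbons. Now the labels. C1 and C3 are the double-bond carbons, with the methoxy group on C1 and the methyl group on C3. C9 is joined to C3, and C6 is joined to C1. Each of C9 and C6 carries one hydrogen, one ring methylene group and the bridge carbon C7. C7 is the carbonyl carbon, with O2 as its oxygen. Right side: two molecules. One is carbon monoxide, made of C7 and O2, with C7-O2 drawn triple, a formal minus on C7 and a formal plus on O2. The other is a cyclohexadiene with the methoxy and methyl groups on neighbouring ring carbons. Every bond on this side joins atoms already bonded on the left. C9-C3 rises to a double bond. C1-C6 rises to a double bond. C3-C1 drops to a single bond, and it links the two new double bonds. Both levels are run on one set of geometries, from B3LYP-D3(BJ)/def2-SVP; electronic energies in the gas phase are used throughout; by reaction energy is meant the difference between the separate, relaxed molecules of the two sides. For this step the calculation gives a reaction energy of 4.0 kcal/mol at B3LYP/def2-SVP and of 8.1 kcal/mol at B3LYP-D3(BJ)/def2-SVP: a shift of +4.1 kcal/mol. In this class, with 454 steps counted, the median shift is +3.7 kcal/mol and eight of ten fall between +2.7 kcal/mol and +4.2 kcal/mol; this step is among those counted and lies inside that span. As to a further step of the class, add 3.7 kcal/mol to the value at B3LYP/def2-SVP, and the result estimates that step's reaction energy at B3LYP-D3(BJ)/def2-SVP, usually to within 1.0 kcal/mol, as far as that span reaches from the median; such a margin covers the move from one level to the other and says nothing of the error left at the second. This step by the rule: 4.0 kcal/mol plus 3.7 kcal/mol comes to 7.7 kcal/mol; at B3LYP-D3(BJ)/def2-SVP the calculation gives 8.1 kcal/mol; the two values lie 0.4 kcal/mol apart, inside the margin.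

How often such an estimate holds was counted on some computed cases of the class; for further cases it may hold less often.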